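Bonds to make and break in `CS[C:1](=[S:5])[O:8][CH2:4][C@@H:2](C)C(C)C>>CS[C:1]([SH:5])=[O:8].CC(C)[C:2](C)=[CH2:4]`: H2-S5 is the new bond, and H2-C2 and C4-O8 break. As drawn, from left to right, this step is a Chugaev elimination.

The reactant `CS[C:1](=[S:5])[O:8][CH2:4][C@@H:2](C)C(C)C` is a xanthate ester, and it pays to go round it atom by atom. C1 is the thiocarbonyl carbon: it has a double bond to S5, a single bond to O8 and a methylthio group. O8 joins C1 to the methylene carbon C4. C4 carries two hydrogens of its own, neither of them labelled, and is joined to C2. C2 is the stereocentre of the molecule, with four different things on it: C4, a methyl group, an isopropyl group and H2. So the hydrogen that moves sits on the carbon next to the one bearing O8, and the atom taking it is the thiocarbonyl sulfur S5. At the saddle point the reacting atoms form a ring of six atoms: S5, C1, O8, C4, C2 and H2. The methylthio, methyl and isopropyl groups carry none of the changing bonds.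

One molecule goes in, two come out. In `CS[C:1](=[O:8])[SH:5]`, O8-C1 rises to a double bond, C1-S5 drops to a single bond, and S5 now bears the former H2, so C1 holds a carbonyl oxygen, a thiol sulfur and the methylthio group. In `[CH2:4]=[C:2](C)C(C)C`, C2-C4 rises to a double bond: C4 is a terminal methylene and C2, now without a hydrogen, bears the methyl and isopropyl groups, which leaves the alkene with no stereocentre.

Counted from the reactant at its lowest located minimum: electronic energies, gas phase, geometries from B3LYP-D3(BJ)/def2-SVP throughout. This step's barrier is 37.8 kcal/mol at B3LYP-D3(BJ)/def2-SVP and 35.9 kcal/mol at B3LYP-D3(BJ)/def2-TZVP: it moves by -1.9 kcal/mol. For that change the class's median is -1.6 kcal/mol over 94 steps computed alike; eight of ten lie between -2.3 kcal/mol and -1.0 kcal/mol; this step lies inside that span. What to allow for on a next step of this class computed alike: 0.7 kcal/mol around the barrier at B3LYP-D3(BJ)/def2-SVP with the class's median added, as in eight of ten or more of these steps. For this step too the sum came within the allowance: 36.2 kcal/mol, 0.3 kcal/mol from its barrier at B3LYP-D3(BJ)/def2-TZVP; without the median added the miss is 1.9 kcal/mol; this step is one of the 94 steps counted.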